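Question: for the addition of `C=CC[N:8]=[N+:6]=[N-:2]` to `[CH2:1]=[CH:5]N(C)C`, what does "the barrier" mean, and which numbers may carry that name?

Two bonds have to be made. N8-C5 forms between the azide nitrogen that bears the allyl group and the alkene carbon that bears the dimethylamino group. N2-C1 forms between the terminal azide nitrogen and the methylene end of the alkene. No bond is broken outright. C5-C1 drops to a single bond, and N8-N6 drops to a single bond as well. The labelled reaction is `C=CC[N:8]=[N+:6]=[N-:2].CN(C)[CH:5]=[CH2:1]>>C=CC[N:8]1[N:6]=[N:2][CH2:1][C@H:5]1N(C)C`. At the transition state the reacting atoms N8, N6, N2, C1 and C5 form a ring of five atoms, and the product `C=CCN1N=NC[C@H]1N(C)C` keeps these atoms as a five-membered ring.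

There is one saddle point, then, between two separate molecules and one ring. How high does it lie? Does the answer depend on the kind of energy in which the height is quoted, and which way does each change of kind move it?

A convention has to come before any value: unless something else is named, an energy here is an electronic energy at ωB97M-V/def2-TZVP on geometries from B3LYP-D3(BJ)/def2-SVP in the gas phase, and a barrier is counted from the separated molecules. In that convention the saddle point stands at a barrier of 16.0 kcal/mol in electronic energy above the separated molecules at ωB97M-V/def2-TZVP//B3LYP-D3(BJ)/def2-SVP in the gas phase.

The next kind of energy includes the zero-point energy. Zero-point energy is the vibrational energy that a molecule keeps even in its lowest vibrational state. With it, the calculation finds a barrier of 17.2 kcal/mol in electronic energy with zero-point energy above the separated molecules at ωB97M-V/def2-TZVP//B3LYP-D3(BJ)/def2-SVP in the gas phase. For the step on to enthalpy, going from electronic energy to enthalpy at B3LYP-D3(BJ)/def2-SVP in the gas phase moves the barrier, counted from the separated molecules, by 0.6 kcal/mol, which counts as about the same.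

Free energy comes next, with all vibrations treated as harmonic. Here going from electronic energy to free energy (harmonic, 1 atm) at B3LYP-D3(BJ)/def2-SVP in the gas phase raises the barrier, counted from the separated molecules, by 13.5 kcal/mol. The same saddle point is then quoted with a barrier of 29.6 kcal/mol in free energy (harmonic, 1 atm) above the separated molecules at ωB97M-V/def2-TZVP//B3LYP-D3(BJ)/def2-SVP in the gas phase.

What does the standard state do to this number? On the harmonic treatment the computed value becomes a barrier of 27.7 kcal/mol in free energy (harmonic, 1 M) above the separated molecules at ωB97M-V/def2-TZVP//B3LYP-D3(BJ)/def2-SVP in the gas phase.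

What remains is the treatment of the low modes. Under that treatment the answer for the one-molar state is a barrier of 28.4 kcal/mol in free energy (low modes after Grimme, 1 M) above the separated molecules at ωB97M-V/def2-TZVP//B3LYP-D3(BJ)/def2-SVP in the gas phase. For the other standard state the optimised structures yield a barrier of 30.3 kcal/mol in free energy (low modes after Grimme, 1 atm) above the separated molecules at ωB97M-V/def2-TZVP//B3LYP-D3(BJ)/def2-SVP in the gas phase.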